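I start with what is drawn. `FC(F)[CH2:4][OH:3].FC(F)[C:6](C1CCCC1)=[O:7]>>FC(F)[CH:4]=[O:3].FC(F)[C@@H:6](C1CCCC1)[OH:7]`. C4 carries a difluoromethyl group. C4 also holds O3, H4 and one further hydrogen. O3 holds H3. C6 carries a second difluoromethyl group and a cyclopentyl ring. O7 is double-bonded to C6. The cyclopentyl ring has five carbons.

Now I read across the arrow. H4 leaves C4 and ends on C6. H3 leaves O3 and ends on O7. Two bonds form: H4-C6 and H3-O7. Two bonds break: H4-C4 and O3-H3. C4-O3 rises to a double bond. C6-O7 drops to a single bond.

The step drawn here, read from left to right, is an uncatalysed transfer of two hydrogens from an alcohol to a carbonyl group.

Next, the forecaster's reasoning from these structures. The forecaster reasoned that with no catalyst or metal present all of this would happen in a single stage. It thought the difluoromethyl group on C4 would pull electron density from H4-C4. It expected C4 to be a reluctant giver of H4, and it judged that this would raise the barrier above that of a simple alkyl alcohol. The forecaster argued that H3 would travel a short distance between two oxygens, while H4 would have a longer gap to bridge. It concluded that O3-H3 would change before H4-C6. The forecaster judged that the saddle would sit near the middle of the path, since the step should be close to thermoneutral.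

Now I walk the path. Unless the sentence names something else, read every energy as electronic energy at B3LYP-D3(BJ)/def2-SVP in the gas phase and every barrier as measured from the complex of the two partners. The bond orders are of Wiberg's kind, in the IAO basis and the charges are IAO charges.

My eye goes to H4-C6 and H3-O7. 23% into the stretch of the path in which the bonds change, the electronic energy at B3LYP-D3(BJ)/def2-SVP in the gas phase stands at 11.6 kcal/mol above the complex of the two partners; H4-C6 is 1.81 Å long (bond order 0.07), H3-O7 is 1.60 Å long (0.12), H4-C4 is 1.10 Å long (0.86), O3-H3 is 0.98 Å long (0.75).

Where is the saddle? The transition state is reached at 56% of the stretch of the path in which the bonds change. The blind forecast that the transition state would be central holds: the four forming and breaking bonds have made 52% of their change in bond order at the transition state, on average: by that measure (under 40% early, over 60% late) it is central; where it lies on the way, in per cent of the stretch, is another measure.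

How high is the saddle? The calculation gives a 34.9 kcal/mol barrier in electronic energy above the complex of the two partners at ωB97M-V/def2-TZVP//B3LYP-D3(BJ)/def2-SVP in the gas phase. Beside it stands a 28.4 kcal/mol barrier in electronic energy above the complex of the two partners at B3LYP-D3(BJ)/def2-SVP in the gas phase. The blind forecast of 33.0 kcal/mol for the barrier in electronic energy above the complex of the two partners at B3LYP-D3(BJ)/def2-SVP in the gas phase lies 4.6 kcal/mol over the calculated value.

I check the two bonds at H3 at the saddle. H3-O7 and O3-H3 are about equally far along at the transition state. Then the two bonds at H4. H4-C4 and H4-C6 are about equally far along at the transition state.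

Do the two new bonds change together or one after the other? Along the path H3-O7 and H4-C6 change together. The blind forecast that O3-H3 would change before H4-C6 along the path stays open: the calculation does not settle it. As for the shape of the path, the forecast that the path would run in one stage holds: along the path the bonds change in one stage.

I read H4-C4 and O3-H3 next. 76% into the stretch of the path in which the bonds change, the electronic energy at B3LYP-D3(BJ)/def2-SVP in the gas phase stands at 19.0 kcal/mol above the complex of the two partners; H4-C6 is 1.13 Å long (bond order 0.77), H3-O7 is 0.99 Å long (0.72), H4-C4 is 1.63 Å long (0.14), O3-H3 is 1.53 Å long (0.14).

From the point at 76% of that stretch the energy has 15.2 kcal/mol yet to fall to the minimum at the product end of the path. The step has a reaction energy of 3.8 kcal/mol in electronic energy between the minima at the two ends of the path at B3LYP-D3(BJ)/def2-SVP in the gas phase.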